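Look at the board and start with what is drawn. The ethoxycarbonyl member runs `CCOC(=O)/[C:10]([CH:6]=[CH2:11])=[CH:5]/[CH:4]=[CH:1]\[CH3:3]>>CCOC(=O)[C:10](=[CH:6]/[CH3:11])/[CH:5]=[CH:4]\[CH:1]=[CH2:3]`. Its partner carries a 2-fluorophenyl group in the same place: `C=C/C(=C\C=C/C)c1ccccc1F`. The two members differ in that group and in nothing else.

What do you see in the chain? Seven carbons in a row, C11, C6, C10, C5, C4, C1, C3, with a methyl end at C3 and a methylene end at C11. Three double bonds lie along it: between C6 and C11, between C10 and C5, and between C4 and C1. Which bonds must change? H3-C3 breaks and H3-C11 forms. C3-C1, C4-C5 and C10-C6 each rise to a double bond, while C1-C4, C5-C10 and C6-C11 each drop to a single bond.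

Where does the varied group stand? On C10, an atom that stays joined to C5 and C6 throughout, with the double bond moving from one side of it to the other. C10 lies two bonds from C11 and four from C3.

What would you look for, from the structures alone? The forecaster pictured a delocalized, partly radical-like carbon framework at the transition state. It reasoned that C10 would carry a large weight of that distribution. It argued that a group able to accept spin or negative charge there should lower the barrier. The forecaster judged that the ester carbonyl could draw density out of the framework efficiently. The forecaster expected the ortho-fluorinated ring to stand twisted out of plane and add no real stabilization. The forecaster concluded that the ester member would have the lower barrier by a real margin.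

For the energies, unless something else is named, an energy here is an electronic energy at ωB97M-V/def2-TZVP on geometries from B3LYP-D3(BJ)/def2-SVP in the gas phase, and a barrier is counted from the reactant at its lowest located minimum. On the direction of the effect, the blind forecast that the ethoxycarbonyl member would have the lower barrier holds: the barrier in electronic energy above the reactant at its lowest located minimum at ωB97M-V/def2-TZVP//B3LYP-D3(BJ)/def2-SVP in the gas phase for the ethoxycarbonyl member, 25.8 kcal/mol, is lower than that for the 2-fluorophenyl member, 28.0 kcal/mol. The blind forecast of 1.5 kcal/mol for the gap by which the ethoxycarbonyl member would lie below the other, both barriers taken in electronic energy above the reactant at its lowest located minimum at ωB97M-V/def2-TZVP//B3LYP-D3(BJ)/def2-SVP in the gas phase, came out 0.7 kcal/mol too small, which counts as a hit. Going from one member to the other, the barrier in electronic energy above the reactant at its lowest located minimum at ωB97M-V/def2-TZVP//B3LYP-D3(BJ)/def2-SVP in the gas phase of the 2-fluorophenyl member lies 2.2 kcal/mol above that of the ethoxycarbonyl member.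

Now turn to the transition states, where you ask about the bonds at the hydrogen. Bond orders are Wiberg bond orders in the IAO basis, at B3LYP-D3(BJ)/def2-SVP. What is H3 doing between its two carbons? Take the ester case, where at the transition state of the ethoxycarbonyl member, H3-C3 and H3-C11 are about equally far along. And in the other member? H3-C3 and H3-C11 are about equally far along at the transition state of the 2-fluorophenyl member. Where on the path do you stand at that point? The transition state is central in both members. Now put the bond changes of the two structures next to each other: the two members are about the same in the mean share of their change in bond order that the two forming and breaking bonds have made, the share of its change in bond order that H3-C11 has made, the share of its change in bond order that H3-C3 has made and the synchronicity, all at the transition state.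

Where does the step end? The reaction energy in electronic energy between the separate, relaxed molecules of the two sides at ωB97M-V/def2-TZVP//B3LYP-D3(BJ)/def2-SVP in the gas phase for the 2-fluorophenyl member, 0.8 kcal/mol, is higher than that for the ethoxycarbonyl member, -2.1 kcal/mol. One comparison remains for you to set beside the gap you have seen, taken at the level of the geometries: the barrier in electronic energy above the reactant at its lowest located minimum at B3LYP-D3(BJ)/def2-SVP in the gas phase for the 2-fluorophenyl member, 22.0 kcal/mol, is higher than that for the ethoxycarbonyl member, 20.7 kcal/mol.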